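Look at the reaction as drawn, `C/[N:7]=[N:3]/[O:5][CH:1](C)C>>C/[N:7]=[N+:3](/[O-:5])[CH:1](C)C`, and begin with what is bonded to the reacting atoms. C1 carries two methyl groups and one hydrogen, O5 links C1 to N3, and N3 is double-bonded to N7, which bears a methyl group. In this step a carbon-nitrogen bond forms and a carbon-oxygen bond breaks; the steps of its class, steps that start from one molecule, taken from two public data sets and computed anew, all share this pattern of bonds between the same elements. Membership goes by the changing bonds and by which of them share an atom, not by what else the molecule bears; the largest member has 10 non-hydrogen atoms. What do you have on the left? You have one open-chain molecule with no formal charge on any atom, and its heavy-atom backbone runs from the methyl carbon through N7, N3 and O5 to C1. Which atom holds C1 there? That atom is O5, and N3 has just two neighbours, N7 and O5. Now name the two changes by their labels: C1-N3 forms and C1-O5 breaks. What do the reacting atoms look like at the saddle point? C1, N3 and O5 form a three-membered ring there, and N7 lies outside it. And what is new on the right? C1 now bears N3 in place of O5. N3 has three neighbours, C1, O5 and N7, and a formal positive charge. O5 is bonded to N3 alone and bears a formal negative charge. The two barriers are taken from the minimum at the reactant end of the path; one level serves throughout, B3LYP-D3(BJ)/def2-SVP in the gas phase, for geometries and harmonic frequencies too; in this class one molecule passes through the saddle point. At absolute zero the vibrations still hold energy, the zero-point energy; its change up to the saddle point corrects the electronic barrier. For this step the calculation gives 66.1 kcal/mol in electronic energy and 63.8 kcal/mol with zero-point energy: its correction is -2.3 kcal/mol. -1.9 kcal/mol is the median correction over 111 of the class's steps, and -2.2 kcal/mol to -1.4 kcal/mol holds four in five of them; the step told here lies under that range. With 1.9 kcal/mol taken off, the electronic barrier met the barrier with zero-point energy within 0.5 kcal/mol in at least four of five counted steps; the same serves for a further step of the class. The rule's answer for this step is 64.2 kcal/mol, the calculated barrier 63.8 kcal/mol; they part by 0.4 kcal/mol: inside the margin; the margin is the greater distance from the median to an end of the range, so a step past the end nearer the median may still fall inside it.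

How often such an estimate holds was counted on some computed cases of the class; for further cases it may hold less often.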